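`C[Si](C)(C)/[CH:3]=[CH:9]/[CH2:6][B:2](Cl)Cl>>C[Si](C)(C)[C@H:3]([CH:9]=[CH2:6])[B:2](Cl)Cl`

`CC(=O)c1ccc(/[CH:3]=[CH:9]/[CH2:6][B:2](Cl)Cl)cc1>>CC(=O)c1ccc([C@H:3]([CH:9]=[CH2:6])[B:2](Cl)Cl)cc1`

The two reactions drawn here belong to one class: read from left to right, each is a 1,3-borotropic shift of an allylboron compound.

The single change between the two structures is the group on C3: a trimethylsilyl group in the trimethylsilyl member, a 4-acetylphenyl group in the 4-acetylphenyl member. The rest of the drawing is common to both. Each reactant holds a chain of three carbon atoms, C3, C9 and C6, with a double bond between C3 and C9. C6 is a methylene carbon, and it bears the boron atom B2, which carries two chlorine atoms. In the trimethylsilyl member, C3 is bonded to a silicon atom with three methyl groups. In the 4-acetylphenyl member, C3 is bonded to a carbon of a benzene ring, and the acetyl group stands on the ring position opposite that carbon. In both reactions the B2-C3 bond forms and the B2-C6 bond breaks. C6-C9 rises to a double bond, and C9-C3 drops to a single bond. The changed group therefore stands directly on a reacting atom: C3, the atom that gains the bond to boron. Each product has C3 bearing one hydrogen, the changed group, the dichloroboryl group and a vinyl group formed by C9 and C6, with C6 now a terminal methylene carbon.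

The geometries come from the gas phase for both media; either member's barrier starts from the reactant at its lowest located minimum; which barrier is the lower is said only for gaps over 1.0 kcal/mol; the kind of energy and the level stay the same throughout: electronic energy, at B3LYP-D3(BJ)/def2-SVP. In the gas phase the calculation gives 21.2 kcal/mol for the trimethylsilyl member and 26.1 kcal/mol for the 4-acetylphenyl member: the trimethylsilyl member has the lower barrier, by 4.9 kcal/mol. In a conductor-like polarizable continuum model of acetonitrile, the trimethylsilyl member has a barrier of 18.4 kcal/mol and the 4-acetylphenyl member one of 23.3 kcal/mol: the trimethylsilyl member has the lower barrier, by 4.9 kcal/mol. Going from the gas phase to the conductor-like model of acetonitrile, the barrier of the trimethylsilyl member moves by -2.8 kcal/mol, that of the 4-acetylphenyl member by -2.8 kcal/mol; the gap, the 4-acetylphenyl member's barrier less the trimethylsilyl member's, stays at +4.9 kcal/mol: unchanged to the tenth. Taking the counted pairs of the class together, 90 pairs of 91 reactions, the same change of medium moves a barrier by 0.5 kcal/mol in the median and a pair's gap by 0.2 kcal/mol, sizes without sign; eight of ten gaps move by 0.4 kcal/mol or less; where the gap is called in the gas phase, in 56 pairs, the order holds in the conductor-like model of acetonitrile in 54, turns in none and is too close to call in 2; this pair is among those counted. When a further pair of the class is taken up, the estimate of the gap in the conductor-like model of acetonitrile is the gap in the gas phase, to within 0.4 kcal/mol in eight cases of ten; a barrier by itself moves by 0.5 kcal/mol in the median, at least twice as far as a gap (0.2 kcal/mol); the 0.4 kcal/mol comes from the spread of the gaps' moves and says nothing of the error of the continuum model. Here the gap moves by 0.0 kcal/mol, which is within the allowance of 0.4 kcal/mol; the trimethylsilyl member has the lower barrier in the gas phase and in the conductor-like model of acetonitrile alike: the order holds.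

How often such an estimate holds was counted on some computed cases of the class; for further cases it may hold less often.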